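Which groups sit on or next to the reacting atoms in `COC(=O)C[C:1]#[N+:7][S-:8].c1coc([CH:2]=[CH2:6])c1>>COC(=O)C[C:1]1=[N:7][S:8][C@H:2](c2ccco2)[CH2:6]1`?

As drawn, from left to right, this step is a 1,3-dipolar cycloaddition of a nitrile sulfide to an alkene.

The left side holds two molecules. The first, `COC(=O)C[C:1]#[N+:7][S-:8]`, is the nitrile sulfide: a chain of three atoms, C1, N7 and S8, with a formal positive charge on N7 and a formal negative charge on S8. C1 carries a methylene group, and that methylene carries the methyl ester group, one atom away from the reacting carbon. The second, `[CH2:6]=[CH:2]c1ccco1`, is the alkene. C2 bears a furan ring, attached through the ring carbon next to the ring oxygen, and C6 is a methylene end.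

What stands on the right side? One molecule, `COC(=O)C[C:1]1=[N:7][S:8][C@H:2](c2ccco2)[CH2:6]1`, whose new ring has five members: C1, N7, S8, C2 and C6.

Which bonds are new? Two bonds form, each joining one end of the nitrile sulfide to one end of the alkene. C1-C6 forms between the carbon end and the methylene end. S8-C2 forms between the sulfur end and the carbon that bears the furan ring.

Which bonds are gone? No connection between two atoms breaks. C1-N7 is drawn triple on the left and double on the right, and C6-C2 drops to a single bond. The formal charges on N7 and S8 are absent on the right.

What is new at C2? It now carries four different groups, and the product is drawn with one configuration at that centre.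

The geometries, the harmonic frequencies and the energies all come from one level, B3LYP-D3(BJ)/def2-SVP in the gas phase; each reaction energy is the difference between the separate, relaxed molecules of the two sides: what the product side has, less what the reactant side has; in this class two molecules become one.

This step has an electronic reaction energy of -45.7 kcal/mol; with zero-point energy it stands at -42.0 kcal/mol: a correction of +3.7 kcal/mol.

Zero-point energy is what vibrations hold even at absolute zero; two molecules end as one, so free motion has turned into further vibrations, and the product side holds more zero-point energy.

Leaving the class aside and counting all 22,029 computed steps in which two molecules become one, none larger than 28 non-hydrogen atoms, the correction has a median of +4.5 kcal/mol, and four in five lie between +3.4 kcal/mol and +5.6 kcal/mol; for a step whose class is not counted, that gives: electronic reaction energy plus 4.5 kcal/mol, margin 1.1 kcal/mol. That margin comes from the classes counted, most of them cycloadditions, and holds less often outside them.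

Counting this class alone, 792 steps give a median correction of +3.8 kcal/mol, four in five between +3.3 kcal/mol and +4.6 kcal/mol; the step told here stands inside that range.

For a further step of the class: add 3.8 kcal/mol to its electronic reaction energy to obtain the one with zero-point energy; margin 0.8 kcal/mol (how far that range reaches from its median); what the margin covers is the correction's spread, not the error of a reaction energy.

For this step the count of molecules alone leads to -41.2 kcal/mol, the calculation to -42.0 kcal/mol: a gap of 0.8 kcal/mol, inside the count's margin of 1.1 kcal/mol.

Worked with the class's median, -45.7 kcal/mol plus 3.8 kcal/mol comes to -41.9 kcal/mol, 0.1 kcal/mol from the computed -42.0 kcal/mol, inside the class's margin of 0.8 kcal/mol; of the two the class's rule lands nearer. B3LYP-D3(BJ)/def2-SVP puts this step's electronic reaction energy too high: on the same geometries ωB97M-V/def2-TZVP gives -53.1 kcal/mol.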